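A: In `N#C[C:4]([CH:2]=[CH2:7])=[CH2:6].CCOC(=O)[C:9]#[CH:8]>>CCOC(=O)[C:9]1=[CH:8][CH2:7][CH:2]=[C:4](C#N)[CH2:6]1`, which bonds have to be made, which have to be broken, and what sits at the atoms that react?

B: The step drawn here, read from left to right, is a Diels-Alder reaction with an alkyne as the dienophile. Turning an acyl group about its bond to the alkyne carbon can give more than one saddle point, and only one of them is given here, so its barrier is not shown to be the lowest; in a check of twelve reactions of ester and ketone alkynes (b3lyp-d3bj with def2-svp, three starts each, one group turned) two or three were found, the next about as high as the lowest on ten.

Two bonds have to be made: C7-C8 and C6-C9. On the left, C7 and C6 belong to one molecule, C8 and C9 to the other. None of the drawn bonds breaks outright; the change lies in the multiple bonds. C7-C2 drops to a single bond, and C4-C6 drops to a single bond. C8-C9, a triple bond on the left, stands as a double bond on the right. C2-C4 rises to a double bond.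

The left side holds two molecules. One is a chain of four carbons with its double bonds at the two ends, and C6 and C7 are its methylene ends. C4 carries the cyano group and C2 a hydrogen. The other is an alkyne: C8 carries a hydrogen, and C9 carries the ethyl ester group through its carbonyl carbon. The right side is one molecule, `CCOC(=O)[C:9]1=[CH:8][CH2:7][CH:2]=[C:4](C#N)[CH2:6]1`, with a ring of six carbons running C9, C8, C7, C2, C4, C6 and back to C9. The ester group stands on C9, at one ring double bond, and the cyano group on C4, at the other.

Electronic energies in the gas phase are used throughout; a reaction energy is the difference between the separate, relaxed molecules of the two sides; one set of geometries, optimised at B3LYP-D3(BJ)/def2-SVP, serves both levels. The reaction energy of this step is -70.2 kcal/mol at M06-2X/def2-TZVP, -72.4 kcal/mol at ωB97M-V/def2-TZVP; that is a shift of -2.2 kcal/mol. Among the 393 steps counted for this class, the same change of level shifts the reaction energy by -3.6 kcal/mol in the median, by -4.7 kcal/mol to -2.4 kcal/mol in eight of ten; not among those counted, this step lies over that span. For a further step of this class, its reaction energy at M06-2X/def2-TZVP less 3.6 kcal/mol stands for the one at ωB97M-V/def2-TZVP, give or take 1.2 kcal/mol, that span's farthest reach from its median; it is the shift's spread that the margin measures: how near either level comes to the true value is another matter. Worked on this step, -70.2 kcal/mol less 3.6 kcal/mol makes -73.8 kcal/mol, where ωB97M-V/def2-TZVP gives -72.4 kcal/mol; the difference, 1.4 kcal/mol, is outside the margin; without the median shift the two values lie 2.2 kcal/mol apart.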